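The reaction as drawn is `CC(C)C/[C:7](=[N:2]\C)[O:5][C:8](C)=O>>CC(C)C[C:7]([N:2](C)[C:8](C)=O)=[O:5]`.

As drawn, from left to right, this step is a Mumm rearrangement.

What sits on the reacting atoms of the reactant? N2 carries a methyl group and stands in a double bond to C7. C7 carries an isobutyl group, attached through its methylene carbon, and a single bond to O5. O5 links C7 to C8, the carbonyl carbon of an acetyl group. C8 bears a methyl group and its own carbonyl oxygen. The reactant is open-chain, with no ring anywhere in it.

How are the reacting atoms connected? They make a chain of four atoms, running N2, C7, O5, C8. N2 and C8 stand at its two ends and share no bond in the reactant.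

How many molecules take part? One molecule stands on each side of the arrow, and both hold the same atoms, so the step is an isomerisation.

Which bonds change? N2-C8 forms. O5-C8 breaks. One bond thus forms and one breaks, and the acetyl group passes from O5 to N2. C7-O5 rises to a double bond, and C7-N2 drops to a single bond. The isobutyl group stays on C7, the methyl group stays on N2, and C8 keeps its methyl group and its carbonyl oxygen. No bond to hydrogen changes.

What is new in the product? It is an imide: N2 bears its methyl group and two carbonyl carbons, C7 and C8, and O5 is now the carbonyl oxygen of C7.

Geometries from B3LYP-D3(BJ)/def2-SVP; on them electronic energies in the gas phase, barriers from the reactant at its lowest located minimum. From B3LYP-D3(BJ)/def2-SVP to ωB97M-V/def2-TZVP this step's barrier goes from 18.1 kcal/mol to 19.4 kcal/mol: by +1.3 kcal/mol. In its class, 52 steps computed alike, the same change comes to +1.9 kcal/mol in the median and to between +0.8 kcal/mol and +2.8 kcal/mol in eight of ten: this step lies inside that span. A next step of this class computed alike: its barrier at B3LYP-D3(BJ)/def2-SVP plus the class's median, give or take 1.1 kcal/mol, is what to expect at ωB97M-V/def2-TZVP: it held in eight of ten or more of these steps. For this step the sum is 20.0 kcal/mol and the barrier at ωB97M-V/def2-TZVP 19.4 kcal/mol: 0.6 kcal/mol apart, within the allowance; with nothing added the two barriers lie 1.3 kcal/mol apart; this step is one of the 52 steps counted.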